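At the reactant end of the path the azide `N#CC[N:2]=[N+:5]=[N-:3]` and the enamide `CC(=O)N(C)[CH:6]=[CH2:4]` are still two separate molecules. In the azide, N2 carries the cyanomethyl group, N5 is the central nitrogen with the formal positive charge, and N3 is the terminal nitrogen with the formal negative charge. In the alkene partner, C6 bears the methylated acetamide nitrogen and C4 is the unsubstituted methylene end.

The product `CC(=O)N(C)[C@@H:6]1[N:2](CC#N)[N:5]=[N:3][CH2:4]1` is a five-membered ring. To reach it, N2-C6 forms and N3-C4 forms, which joins the substituted nitrogen to the substituted carbon and the terminal nitrogen to the methylene carbon. As drawn, C6-C4 drops to a single bond and N2-N5 drops to a single bond, while N5 and N3 remain joined by a double bond in the ring. The reacting atoms N2, N5, N3, C4 and C6 make up a ring of five atoms at the transition state.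

The drawn structures leave several matters open. Where on the path does the energy maximum lie? How long are the two new bonds there, and how much bond order does each hold? Do the two bonds change together or one after the other? How high is the barrier?

Two conventions are needed to read what comes next. Throughout, by bond order is meant the Wiberg bond order in the IAO basis. As for the energies, what follows is electronic energy at B3LYP-D3(BJ)/def2-SVP in the gas phase wherever nothing else is named, with each barrier counted from the complex of the two partners.

The place to look is the top of the profile, and the things to look at there are the two contacts between the azide termini and the alkene carbons. In the calculation, at 41% of the stretch of the path in which the bonds change the electronic energy at B3LYP-D3(BJ)/def2-SVP in the gas phase is 16.8 kcal/mol above the complex of the two partners, with N2-C6 at 2.26 Å (bond order 0.25), N3-C4 at 2.06 Å (0.42). This point is the saddle point itself: the transition state comes at 41% of the stretch of the path in which the bonds change.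

The height of the profile at this point is the path's own barrier. The geometry level yields a barrier of 16.8 kcal/mol in electronic energy above the complex of the two partners at B3LYP-D3(BJ)/def2-SVP in the gas phase. A single-point evaluation on the same geometries returns a barrier of 21.8 kcal/mol in electronic energy above the complex of the two partners at ωB97M-V/def2-TZVP//B3LYP-D3(BJ)/def2-SVP in the gas phase. What these two values show is limited to this one case and these two treatments.

The question of sequence is settled by following the bond orders over the whole stretch. On that count, along the path N3-C4 changes before N2-C6.

What remains is the product end of the stretch, where the same two distances and bond orders can be read again, now within the closed ring. There, at 100% of the stretch of the path in which the bonds change the electronic energy at B3LYP-D3(BJ)/def2-SVP in the gas phase is 13.1 kcal/mol below the complex of the two partners, with N2-C6 at 1.62 Å (bond order 0.85), N3-C4 at 1.49 Å (0.98).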